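`COC(=O)c1cs[c:9]([N:6]=[N+:1]=[N-:2])[n:8]1>>COC(=O)c1cs[c:9]2[n:6][n:1][n:2][n:8]12`

`FC(F)(F)c1cs[c:9]([N:6]=[N+:1]=[N-:2])[n:8]1>>FC(F)(F)c1cs[c:9]2[n:6][n:1][n:2][n:8]12`

As drawn, from left to right, either reaction is an azide-tetrazole ring closure.

Both reactions start from the same core: a five-membered thiazole ring that carries an azide chain on the carbon between its sulfur and its nitrogen. In the methoxycarbonyl member and in the trifluoromethyl member alike, that carbon is C9 and the ring nitrogen is N8, while the chain runs from N6, bonded to C9, through N1 to the terminal N2. The change as drawn is also shared: the chain bends back onto the ring, the new bond N8-N2 forms, and no bond is drawn as breaking. The one group that differs stands on the other ring carbon bonded to N8. It is the methoxycarbonyl group, a methyl ester joined through its carbonyl carbon, in the methoxycarbonyl member, and the trifluoromethyl group in the trifluoromethyl member. That carbon neighbours N8 and takes part in no bond that forms. Each product is a fused bicycle, in which a new five-membered tetrazole ring of four nitrogens and one carbon shares an edge with the thiazole ring. The shared edge is C9-N8, and the varied group remains on the thiazole part.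

Gaps of 1.0 kcal/mol or less are left uncalled; no structure is optimised anew for either level: the geometries are those of B3LYP-D3(BJ)/def2-SVP; either member's barrier starts from the reactant at its lowest located minimum; electronic energy and the gas phase apply to every barrier here.

At B3LYP/def2-SVP, the methoxycarbonyl member has a barrier of 25.6 kcal/mol and the trifluoromethyl member one of 27.1 kcal/mol; between the two lies a gap of 1.5 kcal/mol, the methoxycarbonyl member being the lower.

The barriers at B3LYP-D3(BJ)/def2-SVP are 24.8 kcal/mol for the methoxycarbonyl member and 26.4 kcal/mol for the trifluoromethyl member: the methoxycarbonyl member has the lower barrier, by 1.6 kcal/mol.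

The barriers move by -0.8 kcal/mol for the methoxycarbonyl member and by -0.7 kcal/mol for the trifluoromethyl member between B3LYP/def2-SVP and B3LYP-D3(BJ)/def2-SVP: the gap (the trifluoromethyl member's barrier less the methoxycarbonyl member's) goes from +1.5 kcal/mol to +1.6 kcal/mol and so moves by 0.1 kcal/mol.

For the 424 pairs counted in this class, which 368 reactions make up, a gap moves by 0.1 kcal/mol in the median where a barrier moves by 0.6 kcal/mol (sizes alone), and by 0.1 kcal/mol or less in eight pairs of ten; where the gap is called at B3LYP/def2-SVP, in 86 pairs, the order holds at B3LYP-D3(BJ)/def2-SVP in 79, turns in none and is too close to call in 7; the count takes in this pair too.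

As for a further pair of this class, the gap at B3LYP-D3(BJ)/def2-SVP is usually found within 0.1 kcal/mol of the gap at B3LYP/def2-SVP; a barrier by itself moves by 0.6 kcal/mol in the median, at least twice as far as a gap (0.1 kcal/mol); these numbers are on the change of level alone, not on how true either level is.

Worked on this pair: a move of 0.1 kcal/mol, within the allowance of 0.1 kcal/mol; the methoxycarbonyl member has the lower barrier at B3LYP/def2-SVP and at B3LYP-D3(BJ)/def2-SVP alike: the order holds.

How often such an estimate holds was counted on some computed cases of the class; for further cases it may hold less often.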